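`Fc1cccc([C:7]#[N+:5][O-:6])c1.CS[CH:3]=[CH2:8]`

Let us write up the bonds that have to be made, by label. C7-C3 forms and O6-C8 forms; nothing in the drawing breaks outright. C7-N5 drops to a double bond, and C3-C8 drops to a single bond. That is the whole ledger as the structures show it.

Now the two molecules. On the left of the board we have `Fc1cccc([C:7]#[N+:5][O-:6])c1`: C7 is joined to the fluorinated phenyl ring on one side and to N5 on the other, N5 carries the formal positive charge, and O6 at the end carries the formal negative charge. On the right we have `CS[CH:3]=[CH2:8]`, where C3 bears the methylthio group and C8 is the methylene end. The product is `CS[C@H:3]1[C:7](c2cccc(F)c2)=[N:5][O:6][CH2:8]1`. Going round its new ring we read C3, C7, N5, O6, C8 and back to C3, so the sulfur-bearing carbon ends up next to the aryl-bearing carbon, and the oxygen ends up on the methylene.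

At the saddle point the reacting atoms form a ring of five atoms, the same five we have just walked round.

What do we want to know? Where on the path does the transition state lie? How high is it? Does the path run through in one go or does it pause somewhere? And how do the two new bonds stand at each place where we stop?

We fix our terms before we look at any value. For the energies, the level is B3LYP-D3(BJ)/def2-SVP in the gas phase and the energies are given in electronic energy, unless something else is named; a barrier is counted from the complex of the two partners. For the bonding, by bond order is meant the Wiberg bond order in the IAO basis, by charge the IAO charge.

We start at the reactant end and look at the two gaps that have to close, carbon to carbon and oxygen to carbon. There, 1% into the stretch of the path in which the bonds change, the electronic energy at B3LYP-D3(BJ)/def2-SVP in the gas phase stands at 12.4 kcal/mol above the complex of the two partners; C7-C3 is 2.60 Å long (bond order 0.05), O6-C8 is 2.56 Å long (0.05).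

Next we ask for the top of the profile. In the calculation, the transition state lies at 36% of the stretch of the path in which the bonds change. As to its character, judged by how far the bond changes have come, the transition state is early. The height of this saddle point comes out as a barrier of 19.9 kcal/mol in electronic energy above the complex of the two partners at B3LYP-D3(BJ)/def2-SVP in the gas phase. On the same geometries, the second method yields a barrier of 22.5 kcal/mol in electronic energy above the complex of the two partners at ωB97M-V/def2-TZVP//B3LYP-D3(BJ)/def2-SVP in the gas phase.

Then the question of a pause. On that, the path has a single stage.

How do the two new bonds progress? For the carbon-carbon contact, C7-C3 is half changed at 49% of the stretch of the path in which the bonds change. For the oxygen-carbon contact, O6-C8 is half changed at 54% of that stretch.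

We finish on the product side of the profile. The things to look at are again the two closing distances in the ring, their bond orders, and where the energy stands relative to our zero. Computed there, 75% into the stretch of the path in which the bonds change, the electronic energy at B3LYP-D3(BJ)/def2-SVP in the gas phase stands at 2.0 kcal/mol below the complex of the two partners; C7-C3 is 1.77 Å long (bond order 0.82), O6-C8 is 1.87 Å long (0.70).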